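What can be read off the drawing before any number is asked for? The reactant `C/[N:2]=[C:4](/C)[C:6](=O)[OH:1]` carries a carboxylic acid group on C4: C6 bears a carbonyl oxygen and the hydroxyl oxygen O1. C4 also bears a methyl group and is doubly bonded to N2, which has a methyl group of its own. The product `C[N:2]([OH:1])[C:4](C)=[C:6]=O` has the hydroxyl group on N2. O1-N2 forms and C6-O1 breaks. C4-N2 drops to a single bond, and C6-C4 rises to a double bond, which leaves C6 as the middle atom of a ketene. At the transition state the reacting atoms O1, C6, C4 and N2 form a ring of four atoms.

What would one expect from this alone? The forecaster reasoned that a shift of oxygen through four centres should be costly, since O1 would have to give up a strong bond to the carbonyl carbon. It thought that the overlap in such an array would be poor. The forecaster judged that the ketene and the new bond to nitrogen would offer no help from the product side, and it guessed a barrier on these grounds. The forecaster expected a product lying above the reactant, so the transition state should be late. It pictured C6-O1 stretching while O1-N2 would still be long, so that the carbon-oxygen bond would change before the nitrogen-oxygen bond. The forecaster expected no flat region on the way, so the path should run in one stage.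

Two conventions have to be known before the path can be followed. On the energies: energies are given in electronic energy at B3LYP-D3(BJ)/def2-SVP in the gas phase, unless something else is named, and a barrier is counted from the minimum at the reactant end of the path. On the bonds, by bond order is meant the Wiberg bond order in the IAO basis.

Where do O1 and its two partners stand a quarter of the way through? In the calculation, 25% into the stretch of the path in which the bonds change, the electronic energy at B3LYP-D3(BJ)/def2-SVP in the gas phase stands at 57.4 kcal/mol above the minimum at the reactant end of the path; O1-N2 is 2.24 Å long (bond order 0.05), C6-O1 is 1.59 Å long (0.82). The next thing to know is where the top of the path lies: the transition state comes at 60% of the stretch of the path in which the bonds change. As to its character, the blind forecast that the transition state would be late does not hold: judged by how far the bond changes have come, the transition state is central.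

How high is that top? The path's own level yields a 90.4 kcal/mol barrier in electronic energy above the minimum at the reactant end of the path at B3LYP-D3(BJ)/def2-SVP in the gas phase. A single-point energy on the same geometry gives a 95.1 kcal/mol barrier in electronic energy above the minimum at the reactant end of the path at ωB97M-V/def2-TZVP//B3LYP-D3(BJ)/def2-SVP in the gas phase. Set against the height, the blind forecast of 62.0 kcal/mol for the barrier in electronic energy above the minimum at the reactant end of the path at B3LYP-D3(BJ)/def2-SVP in the gas phase was 28.4 kcal/mol too low.

What does the migrating oxygen look like beyond the saddle point, on the product side? The computed path shows that 76% into the stretch of the path in which the bonds change, the electronic energy at B3LYP-D3(BJ)/def2-SVP in the gas phase stands at 82.8 kcal/mol above the minimum at the reactant end of the path; O1-N2 is 1.70 Å long (bond order 0.81), C6-O1 is 1.98 Å long (0.25).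

Which of the two bonds to O1 moves when? Here the midpoints of change are what has to be known. C6-O1 reaches half of its change at 53% of the stretch of the path in which the bonds change. O1-N2 reaches half of its change at 58% of that stretch. On the sequence itself: the blind forecast that C6-O1 would change before O1-N2 along the path stays open: the calculation does not settle it.

One question is left, whether the path pauses anywhere between its two ends. The forecast that the path would run in one stage holds: along the path the bonds change in one stage.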